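I start from `Fc1cc(F)cc([C@@H:4]([CH:9]=[CH2:2])[O:1][C:3]#[N:8])c1`. C4 carries three things: the difluorophenyl ring, the vinyl group made of C9 and C2, and the oxygen O1. O1 in turn holds the cyano carbon C3, and C3 ends in the nitrogen N8. I note that C2 is a terminal methylene end and that N8 is a terminal atom too.

Now the product, `Fc1cc(F)cc(/[CH:4]=[CH:9]/[CH2:2][N:8]=[C:3]=[O:1])c1`. Here N8 sits on C2. The oxygen O1 has left C4 and is bonded to C3 alone. I commit to the bond changes. N8-C2 forms. O1-C4 breaks. C4-C9 rises to a double bond, and C9-C2 drops to a single bond. Within the three-atom unit, C3-O1 rises to a double bond, while the triple bond N8-C3 goes down by one order as drawn. The aryl ring and its two fluorine atoms stay as they are.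

I count the atoms that take part: O1, C3, N8, C2, C9, C4. At the saddle point the reacting atoms form a ring of six atoms. One molecule on each side, one step, an allyl shift with the heteroatom unit turned end for end.

What is open? How high is the barrier of this step? What does each of the other levels give for it, when the structures are kept as they were optimised? How does the reaction energy come out at each of them?

I need a convention before any energy. In what follows, the level is B3LYP-D3(BJ)/def2-SVP in the gas phase and the energies are given in electronic energy, unless something else is named; a barrier is counted from the reactant at its lowest located minimum.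

Barriers come next, one functional after another. The calculation finds that, keeping the structures of the saddle point and of the minima on both sides as B3LYP-D3(BJ)/def2-SVP gave them, the barrier in electronic energy above the reactant at its lowest located minimum in the gas phase is 10.1 kcal/mol at B3LYP-D3(BJ)/def2-SVP, 8.7 kcal/mol at B3LYP-D3(BJ)/6-31G(d), 18.9 kcal/mol at M06-2X/6-31G(d), 17.4 kcal/mol at M06-2X/def2-TZVP and 13.8 kcal/mol at PBE0-D3(BJ)/def2-SVP.

Now the reaction energies, in the same order of levels. At the geometry's own level the step has a reaction energy of -35.5 kcal/mol in electronic energy between the separate, relaxed molecules of the two sides at B3LYP-D3(BJ)/def2-SVP in the gas phase. With the other basis set I get a reaction energy of -32.5 kcal/mol in electronic energy between the separate, relaxed molecules of the two sides at B3LYP-D3(BJ)/6-31G(d)//B3LYP-D3(BJ)/def2-SVP in the gas phase. The next functional yields a reaction energy of -28.3 kcal/mol in electronic energy between the separate, relaxed molecules of the two sides at M06-2X/6-31G(d)//B3LYP-D3(BJ)/def2-SVP in the gas phase. Its triple-zeta partner has a reaction energy of -29.4 kcal/mol in electronic energy between the separate, relaxed molecules of the two sides at M06-2X/def2-TZVP//B3LYP-D3(BJ)/def2-SVP in the gas phase. The remaining level comes with a reaction energy of -37.6 kcal/mol in electronic energy between the separate, relaxed molecules of the two sides at PBE0-D3(BJ)/def2-SVP//B3LYP-D3(BJ)/def2-SVP in the gas phase.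

Then the shifts of the barrier against the geometry's own level, again in that order. In electronic energy in the gas phase, the change from B3LYP-D3(BJ)/def2-SVP to B3LYP-D3(BJ)/6-31G(d)//B3LYP-D3(BJ)/def2-SVP lowers the barrier, counted from the reactant at its lowest located minimum, by 1.4 kcal/mol. In electronic energy in the gas phase, the change from B3LYP-D3(BJ)/def2-SVP to M06-2X/6-31G(d)//B3LYP-D3(BJ)/def2-SVP raises the barrier, counted from the reactant at its lowest located minimum, by 8.8 kcal/mol. In electronic energy in the gas phase, the change from B3LYP-D3(BJ)/def2-SVP to M06-2X/def2-TZVP//B3LYP-D3(BJ)/def2-SVP raises the barrier, counted from the reactant at its lowest located minimum, by 7.4 kcal/mol. In electronic energy in the gas phase, the change from B3LYP-D3(BJ)/def2-SVP to PBE0-D3(BJ)/def2-SVP//B3LYP-D3(BJ)/def2-SVP raises the barrier, counted from the reactant at its lowest located minimum, by 3.7 kcal/mol.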